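Before any number is trusted, it pays to see what the structures themselves say. In the reactant `C/[C:4]([N:7]=[O:6])=[N:3]\N`, C4 carries three things: a methyl group, the nitroso group through N7, and the hydrazone nitrogen N3, which in turn bears an amino group. The nitroso oxygen O6 is bonded to N7 alone. In the product `C[c:4]1[n:7][o:6][n:3]1N`, O6 is bonded to N3 as well, so a ring has closed, and the methyl group on C4 and the amino group on N3 have stayed where they were.

What has to happen, then? One new bond, N3-O6, forms. No bond of the drawn reactant breaks. The three remaining bonds between the reacting atoms, those linking C4 to N3, C4 to N7 and N7 to O6, stay in place, and their share in the change is a matter of computed bond orders. At the saddle point the reacting atoms N3, C4, N7 and O6 form a ring of four atoms.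

Where do the geometries come from? The saddle point and the minima on both sides of it were optimised at B3LYP-D3(BJ)/def2-SVP in the gas phase. Every other level named below is a single point on those structures.

Three things are open. How high is the barrier to this ring closure? What does each of the other levels make of the same saddle point? And how high does the product end of the path lie?

A convention is needed before any energy: what follows is electronic energy at B3LYP-D3(BJ)/def2-SVP in the gas phase wherever nothing else is named, with each barrier counted from the minimum at the reactant end of the path.

As to the height of the closure, the barrier in electronic energy above the minimum at the reactant end of the path in the gas phase, always with the saddle point and the minima on both sides as optimised at B3LYP-D3(BJ)/def2-SVP, comes to 30.6 kcal/mol at B3LYP-D3(BJ)/def2-SVP, 30.6 kcal/mol at B3LYP/def2-SVP, 36.2 kcal/mol at M06-2X/def2-TZVP and 33.0 kcal/mol at ωB97M-V/def2-TZVP.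

Now the other end of the path. At the level of the geometries the ring closure comes with a reaction energy of 23.2 kcal/mol in electronic energy between the minima at the two ends of the path at B3LYP-D3(BJ)/def2-SVP in the gas phase. The single point with the dispersion term left out yields a reaction energy of 22.8 kcal/mol in electronic energy between the minima at the two ends of the path at B3LYP/def2-SVP//B3LYP-D3(BJ)/def2-SVP in the gas phase. Next stands a reaction energy of 20.2 kcal/mol in electronic energy between the minima at the two ends of the path at M06-2X/def2-TZVP//B3LYP-D3(BJ)/def2-SVP in the gas phase. The fourth level returns a reaction energy of 17.7 kcal/mol in electronic energy between the minima at the two ends of the path at ωB97M-V/def2-TZVP//B3LYP-D3(BJ)/def2-SVP in the gas phase.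

What remains to be asked is the distance of each barrier from that of the geometries' own level, taken in the same order. To begin, set against B3LYP-D3(BJ)/def2-SVP, B3LYP/def2-SVP//B3LYP-D3(BJ)/def2-SVP moves the barrier, counted from the minimum at the reactant end of the path, by 0.0 kcal/mol, which counts as about the same, both in electronic energy in the gas phase. For the next level, set against B3LYP-D3(BJ)/def2-SVP, M06-2X/def2-TZVP//B3LYP-D3(BJ)/def2-SVP raises the barrier, counted from the minimum at the reactant end of the path, by 5.6 kcal/mol, both in electronic energy in the gas phase. And for the fourth level, set against B3LYP-D3(BJ)/def2-SVP, ωB97M-V/def2-TZVP//B3LYP-D3(BJ)/def2-SVP raises the barrier, counted from the minimum at the reactant end of the path, by 2.4 kcal/mol, both in electronic energy in the gas phase.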